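`Fc1ccc([C:3]#[N+:9][O-:6])cc1.CS[C:2]#[CH:7]>>CS[c:2]1[c:3](-c2ccc(F)cc2)[n:9][o:6][cH:7]1`

`Fc1ccc([C:3]#[N+:9][O-:6])cc1.C[C:2]#[CH:7]>>C[c:2]1[c:3](-c2ccc(F)cc2)[n:9][o:6][cH:7]1`

The two reactions drawn here belong to one class: read from left to right, each is a 1,3-dipolar cycloaddition of a nitrile oxide to an alkyne.

The single change between the two drawings stands on C2 of the alkyne: the methylthio member has a methylthio group there, joined through its sulfur atom, and the methyl member has a methyl group. Everything else is drawn alike in both. One molecule in each reaction is the nitrile oxide, a chain of C3, N9 and O6 with a triple bond C3-N9, a formal positive charge on N9 and a formal negative charge on O6; C3 carries a para-fluorophenyl ring. The other molecule is a terminal alkyne, with C2 triple-bonded to C7 and one hydrogen on C7. In both members, two bonds form: C3-C2 and O6-C7. No bond is drawn as breaking. C3-N9 and C2-C7, triple bonds in the reactants, are ring bonds in the products. The varied group stands directly on C2, an atom that gains a bond. Each product is an isoxazole, a five-membered ring running C2, C3, N9, O6, C7. In that ring, C3 carries the para-fluorophenyl ring, C7 its hydrogen, and C2 the methylthio or methyl group.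

The two barriers have the same kind of zero: the separated molecules; no structure is optimised anew in the solvent model: the geometries are the gas-phase ones; two barriers that lie 1.0 kcal/mol or less apart count as too close to call; every barrier below is an electronic energy at B3LYP-D3(BJ)/def2-SVP.

In the gas phase, the methylthio member has a barrier of 9.5 kcal/mol and the methyl member one of 13.0 kcal/mol: the methylthio member has the lower barrier, by 3.5 kcal/mol.

In a conductor-like polarizable continuum model of toluene the calculation gives 10.6 kcal/mol for the methylthio member and 13.9 kcal/mol for the methyl member: the two lie 3.3 kcal/mol apart, and the methylthio member has the lower barrier.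

With the change of medium the methylthio member's barrier moves by +1.1 kcal/mol and the methyl member's by +0.9 kcal/mol; the methyl member's barrier less the methylthio member's makes a gap of +3.5 kcal/mol before the change and of +3.3 kcal/mol after, a move of 0.2 kcal/mol.

Among 101 counted pairs that 82 reactions of the class form, the sizes of the moves have these medians: 1.1 kcal/mol for a barrier, 0.2 kcal/mol for a gap; for eight of ten gaps the move is 0.4 kcal/mol or less; 51 of the pairs have a gap that is called in the gas phase: in the conductor-like model of toluene the order is kept in 46 of these, turned round in none and too close to call in 5; this pair is one of those counted.

Should a further pair of this class come up, the estimate of the gap in the conductor-like model of toluene is the gap in the gas phase, to within 0.4 kcal/mol in eight cases of ten; against a gap's 0.2 kcal/mol, a barrier's own median move is 1.1 kcal/mol: twice as much or more; these numbers are on the change of medium alone, not on how true the continuum model is.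

Worked on this pair: a move of 0.2 kcal/mol, within the allowance of 0.4 kcal/mol; and the order stands: the lower barrier is the methylthio member's in the gas phase and in the conductor-like model of toluene.

How often such an estimate holds was counted on some computed cases of the class; for further cases it may hold less often.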